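What barrier does the step `[C@H]1(NS(=O)(=O)NCC)[C@@H]2CC[C@H:9]1Cc1c(C2)cccc1.c12ccccc2C(=O)[N:6]([O:8])C1=O>>c1cc2c(cc1)C[C@H]1CC[C:9](C2)[C@H]1NS(NCC)(=O)=O.[OH:8][N:6]1C(c2c(C1=O)cccc2)=O` have, and how long are the C9-H9 and H9-O8 bonds at its transition state?

On seeing the structures, the forecaster reasoned that the cage around the bridgehead C9 would restrict the flattening of a tertiary radical. It judged that the four-atom bridge would allow some freedom, and it thought the penalty would be moderate. The C9-H9 bond should then be somewhat stronger than a normal tertiary one, close to a secondary bond. The forecaster assumed that the benzylic methylene groups would play no part, so C9 should get no direct help from them. The forecaster thought the sulfamide group on the neighbouring carbon would slightly disfavour a polar, electron-poor transition state. It reasoned that the new H9-O8 bond would be fairly weak, so the step should be endothermic and the barrier should exceed that energy. The forecaster expected the sulfamide nitrogen-hydrogen group to bind to the oxyl or carbonyl oxygens at the start, and that binding should be partly lost at the transition state, which would add to the barrier. It reasoned that an uphill step should have a late transition state, with H9 closer to O8 than to C9.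

As drawn, C9-H9 breaks and H9-O8 forms, and C9 is left as a carbon radical.

This is a hydrogen atom transfer to the phthalimide N-oxyl radical.

The measure is gas-phase electronic energy, from the complex of the two partners.

OrbMol v2 (a neural network potential) produced both energies and geometries. The potential was built to copy ωB97M-V with def2-TZVPD. A small network taught on similar steps at the potential's target DFT level corrected the electronic energies.

The computation yields a barrier that comes to 23.3 kcal/mol; the blind guess of 20.0 kcal/mol for the barrier lies 3.3 kcal/mol under the calculated value. Next comes a reaction energy of 16.5 kcal/mol from the first minimum to the last, where the products stay together as one complex. The start is one located arrangement of the partners, in one conformer, which need not be the lowest.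

Now the geometry, beginning with the phthalimide oxyl part, where the optimised structures have N6-O8 of length 1.25 Å at the path's reactant end, an N6-O8 distance of 1.33 Å in the transition state and an N6-O8 distance of 1.36 Å at the path's end. The breaking bond is C9-H9, with C9-H9 measuring 1.09 Å in the path's first minimum. The saddle point has C9-H9 measuring 1.31 Å at the saddle, and the guess of 1.33 Å for C9-H9 is 0.02 Å longer than the calculated value. Then comes the forming bond, for which the product structure has H9-O8 at 0.99 Å at the end of the path. The transition state itself shows an H9-O8 separation of 1.22 Å in the transition structure; the forecast of 1.18 Å for H9-O8 is 0.04 Å shorter than the calculated value. Zero-point energy is left out of the electronic energies, and a hydrogen moves in this step. Not drawn is a hydrogen bond at all three points, from a hydrogen on nitrogen that stays on its atom to a carbonyl oxygen (two bonds from N6).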